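`C[C@@H:9]1[CH:2]=[C:5](Br)[CH2:6][N:7]=[N:1]1`

Two bonds have to break in this reaction, C9-N1 and C6-N7, and no bond forms between atoms that were apart in the reactant. Four further bonds change their order along the way: C9-C2 and C5-C6 each rise to a double bond, N7-N1 rises to a triple bond, and C2-C5 drops to a single bond. The bromo member gives the whole change in labelled form: `C[C@@H:9]1[CH:2]=[C:5](Br)[CH2:6][N:7]=[N:1]1>>C/[CH:9]=[CH:2]/[C:5](Br)=[CH2:6].[N:7]#[N:1]`. Each reactant is a six-membered ring that holds two neighbouring nitrogen atoms joined by a double bond, one carbon-carbon double bond, a methylene group and a ring carbon that bears a methyl group and a hydrogen. Opening the ring at both carbon-nitrogen single bonds releases dinitrogen and leaves an open chain of four carbon atoms plus the methyl group, in which two double bonds flank one single bond. All of this is common to the five members, and all of them carry the same labels on the reacting atoms.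

What changes from member to member is the group on C5: `C[C@@H:9]1[CH:2]=[C:5](Br)[CH2:6][N:7]=[N:1]1` is the bromo member, `C[C@H:9]1[CH:2]=[C:5](Cl)[CH2:6][N:7]=[N:1]1` the chloro member, `C[C:5]1=[CH:2][C@@H:9](C)[N:1]=[N:7][CH2:6]1` the methyl member, `C[C@@H:9]1[CH:2]=[C:5]([N+](=O)[O-])[CH2:6][N:7]=[N:1]1` the nitro member and `C[C@@H:9]1[CH:2]=[C:5](C(F)(F)F)[CH2:6][N:7]=[N:1]1` the trifluoromethyl member. C5 is one end of the ring double bond, C2 the other. C5 is bonded directly to C6, the carbon of the methylene group, whereas C2 stands between C5 and C9. The group thus sits on the direct neighbour of C6, the carbon bonded to N7, while C9, the carbon bonded to N1, is two bonds away from C5. By the atom attached to C5 the members fall into three groups: the bromo and chloro members place a halogen there, the methyl and trifluoromethyl members a carbon, and the nitro member a nitrogen that carries a formal positive charge.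

Three questions are open. How high is the barrier to loss of dinitrogen in each member? Which other quantity changes from member to member along with that barrier? And how far have the two breaking bonds come at the transition state?

What follows is electronic energy at ωB97M-V/def2-TZVP on geometries from B3LYP-D3(BJ)/def2-SVP in the gas phase wherever nothing else is named, with each barrier counted from the reactant at its lowest located minimum. In the calculation, in rising order of the barrier in electronic energy above the reactant at its lowest located minimum at ωB97M-V/def2-TZVP//B3LYP-D3(BJ)/def2-SVP in the gas phase: the nitro member, 10.1 kcal/mol; the bromo member, 11.8 kcal/mol, and the chloro member, 11.9 kcal/mol, and the trifluoromethyl member, 11.9 kcal/mol, about the same; the methyl member, 13.3 kcal/mol. The barriers of the five rings span a range of 3.2 kcal/mol between the lowest and the highest value of the barrier in electronic energy above the reactant at its lowest located minimum at ωB97M-V/def2-TZVP//B3LYP-D3(BJ)/def2-SVP in the gas phase in the series.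

Now the reaction energies. In rising order of the reaction energy in electronic energy between the separate, relaxed molecules of the two sides at ωB97M-V/def2-TZVP//B3LYP-D3(BJ)/def2-SVP in the gas phase: the chloro member, -37.8 kcal/mol, and the bromo member, -37.5 kcal/mol, about the same; the methyl member, -36.2 kcal/mol, and the trifluoromethyl member, -35.5 kcal/mol, about the same; the nitro member, -34.3 kcal/mol. Does the reaction energy go along with the barrier here? Among the five members, in four of the six pairs that differ in both, the lower barrier in electronic energy above the reactant at its lowest located minimum at ωB97M-V/def2-TZVP//B3LYP-D3(BJ)/def2-SVP in the gas phase goes with the higher reaction energy between the separate, relaxed molecules of the two sides, in the other two with the lower: the two do not go one way together; in one further pair the barrier differs though the reaction energy does not.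

The next place to look is the transition state itself. Bond orders are Wiberg bond orders in the IAO basis, at B3LYP-D3(BJ)/def2-SVP. In the calculation, the transition state is early in all five members. How far has C6-N7, the breaking bond on the C5 side, come there? In rising order of the share of its change in bond order that C6-N7 has made at the transition state: the nitro member, 28%; the trifluoromethyl member, 34%, and the bromo member, 36%, and the chloro member, 36%, and the methyl member, 37%, about the same. The two breaking bonds can also be compared within one member. C9-N1 and C6-N7 are about equally far along at the transition state of the methyl member. For the two halogen members, at the transition state of the chloro member, C9-N1 and C6-N7 are about equally far along, and at the transition state of the bromo member, C9-N1 and C6-N7 are about equally far along. In the two members left, the figure for C9-N1 stands beside that list: C9-N1 has made 43% of its change in bond order at the transition state of the nitro member, and C9-N1 has made 42% of its change in bond order at the transition state of the trifluoromethyl member.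

Now the distances at the transition state, taken on the C5 side of the ring. In rising order of the length of C6-N7 at the transition state: the nitro member, 1.70 Å; the trifluoromethyl member, 1.77 Å; the bromo member, 1.81 Å, and the chloro member, 1.81 Å, and the methyl member, 1.82 Å, about the same. Does the C6-N7 distance at the transition state go along with the barrier?

Among the five members, in every pair that differs in both, the lower barrier in electronic energy above the reactant at its lowest located minimum at ωB97M-V/def2-TZVP//B3LYP-D3(BJ)/def2-SVP in the gas phase goes with the shorter C6-N7 distance at the transition state; in two further pairs the barrier differs though that distance does not.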